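`[Pd+:3]<-1([CH2:1][CH2:4]c2ccccc2OCC#Cc2nc(C)ccc2)<-[P:2](c2ccccc2[P:6]1(C)C)(C)C`

Next to the metal sit P2 and P6, each with two methyl groups and tied together through a benzene ring, and C1 of the alkyl chain. C4, the next carbon along, holds H4 and an aryl ring, and that ring bears an ether arm that runs through oxygen and a methylene group to an alkyne, which ends at a pyridine ring with a methyl group. Your question, how much it costs H4 to move from C4 onto Pd3, starts from this step: `[Pd+:3]<-1([CH2:1][CH2:4]c2ccccc2OCC#Cc2nc(C)ccc2)<-[P:2](c2ccccc2[P:6]1(C)C)(C)C>>[PdH+:3]<-1<-2(<-[P:6](C)(c3c([P:2]2(C)C)cccc3)C)<-[CH2:1]=[CH:4]1c1c(cccc1)OCC#Cc1nc(ccc1)C`

What happens here is a beta-hydride elimination at cationic palladium. Arrows mark atoms through which ligands lend electrons to the metal, and neighbouring carbons with arrows are held side-on as one unit. Behind the energies and geometries stands a neural network potential named OrbMol v2. At the start Pd3 carries bis(dimethylphosphino)benzene, and the complex is a singly charged cation, taken without a counterion. As drawn, Pd3-H4 forms, and C4-H4 breaks; C4 joins Pd3 as part of the bound alkene. At the start H4 and C4 are held by Pd3 in an agostic contact, which the drawing does not show. On Pd3, C1 lies opposite P6 at the start and the former H4 opposite P2 at the end; forms with the ligands rearranged were left out. Hold all of that against the forecast that follows. The forecaster received a note on the starting form, the drawing and the kind of step, and no number.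

The forecaster saw a cationic square-planar alkyl held by a strongly donating chelating diphosphine, with C4-H4 already stretched and leaning on Pd3, and reckoned that most of the motion had been done before the climb began. What remained looked like a short slide of H4 onto the metal within the coordination plane, with little reorganisation, and it therefore expected a small barrier. It judged that the electron-rich phosphorus donors would help cleave the breaking bond, while the positive charge kept Pd3 electrophilic enough for a fairly strong contact, whose strength it took to set the barrier height. It counted on the aryl ring at C4 to conjugate with the new double bond for a modest gain, and it treated the ether arm and its remote chain as spectators that might add a little twist. The final form put the hydride opposite P2, a poor pairing of two strong donors, with the alkene opposite P6, and it judged that form slightly uphill of the agostic alkyl, with a tiny barrier for the way back. At the transition state it pictured the hydride bond to Pd3 as almost formed and C4-H4 as substantially broken.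

Here is what the calculation gave. OrbMol v2 approximates ωB97M-V/def2-TZVPD, and a small network taught at this level on like steps corrected its electronic energies. Zero-point energy is not part of the electronic energies, and a hydrogen moves in this step. Values are gas-phase electronic energy, measured from the first minimum. Your answer is a climb of 5.6 kcal/mol to the saddle point. The path was traced from one starting conformer. The guess of 5.0 kcal/mol for the barrier came out 0.6 kcal/mol too low. Counted from the start, the final form is 2.8 kcal/mol higher, and on the end minus the start the forecaster gave 3.0 kcal/mol, which is 0.2 kcal/mol too high. One barrier of the step, forward or back, is near the error of the method.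

Now follow the atoms, beginning with H4 as it travels. At the start C4-H4 is 1.18 Å, at the saddle point 1.70 Å, and for C4-H4 in the transition state the forecast stood at 1.55 Å, 0.15 Å too short. Pd3-H4 is 1.60 Å at the transition state and 1.58 Å at the end, and for Pd3-H4 in the transition structure the guess, 1.60 Å, equals what was computed. Next comes the carbon frame. Pd3-C4 goes from 2.37 Å at the start to 2.29 Å at the saddle point. Pd3-C1 is 2.03 Å at the start, 2.14 Å in the transition structure and 2.28 Å at the end. C1-C4 is 1.50 Å at the start, 1.41 Å at the saddle and 1.37 Å at the end. The phosphorus atoms finish the picture. Pd3-P6 moves from 2.34 Å at the start to 2.27 Å at the saddle and to 2.23 Å at the end. At the transition state Pd3-P2 measures 2.31 Å; it is 2.23 Å at the start and 2.34 Å at the end.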